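Notes to self on how a structure-only forecast compares with the numbers. What the forecaster could see: the two drawn reactants, the drawn product, the list of bonds that change, and the level and medium asked for. What it could not see: any energy, any length, any bond order from the calculation.

The structures first. Partner A is `[CH2:9]=[N+:2]=[N-:4]`, which bears N2, N4 and C9, and partner B is `[CH2:8]=[C:6](C)OC`, which bears C6 and C8. The whole step is `[CH2:9]=[N+:2]=[N-:4].CO[C:6](C)=[CH2:8]>>CO[C@:6]1(C)[CH2:9][N:2]=[N:4][CH2:8]1`. In partner A the methylene carbon C9 is joined to N2, and N2 to the terminal N4. In partner B the carbon C6 bears a methoxy group and a methyl group, and C8 is a plain methylene end. C9-C6 forms and N4-C8 forms, so a ring closes, and the product `CO[C:6]1(C)[CH2:9][N:2]=[N:4][CH2:8]1` is a ring of five atoms as drawn. In the drawings C6-C8 drops to a single bond and C9-N2 drops to a single bond.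

Now the forecast. The forecaster reasoned that both bonds would close in a single transition state with no intermediate. It reasoned that the methoxy group would make partner B a good donor, while partner A was thought to be a donor on its carbon as well. Such a pairing should be electronically mismatched, so the forecaster expected a barrier above that of an addition to a plain alkene. The forecaster argued that building a quaternary centre at C6 would make the approach of C9 harder and add to the barrier. On the lengths, the forecaster thought that the main orbital contact would run from partner B, weighted on C8, into partner A, weighted on N4. It therefore expected N4-C8 to be the shorter of the two contacts at the transition state, and C9-C6 should be the longer one. On the position of the transition state, the forecaster reasoned that trading two pi bonds for two sigma bonds would release energy and should push the saddle point toward the reactants. The forecaster judged that the mismatch and the penalty at C6 would hold it back, so its guess was central.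

On to the calculation, geometry before energy. The reacting atoms form a ring of five atoms at the saddle point, and the path runs in one stage. The optimised saddle point has C9-C6 measuring 2.20 Å at the transition state. The forecast of 2.35 Å for C9-C6 was 0.15 Å too long, which counts as a hit. For the other contact the same structure shows N4-C8 measuring 2.27 Å. On that second distance, the forecast of 2.25 Å for N4-C8 was 0.02 Å too short, which counts as a hit. The guess that N4-C8 would be the shorter contact does not hold, though: C9-C6 is the shorter one.

Next question: how far have the bonds come? A convention to fix here: by bond order is meant the Wiberg bond order in the IAO basis, by charge the IAO charge, at B3LYP-D3(BJ)/def2-SVP. In these terms, C9-C6 has covered 38% of the way to its product bond order at the transition state, and N4-C8 has covered 34% of the way to its product bond order. Side by side, the bond order of C9-C6 at the transition state, 0.37, and that of N4-C8, 0.34, are about the same. The alkene bond appears as C6-C8 with a bond order of 1.48 at the transition state. As to where the saddle point sits along the path: the blind forecast that the transition state would be central does not hold: the saddle point is early.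

The orbitals are worth writing down too, for my own later use: the gap from the HOMO of partner A to the LUMO of partner B at B3LYP-D3(BJ)/def2-SVP, 7.1 eV, is larger than the gap from the HOMO of partner B to the LUMO of partner A at B3LYP-D3(BJ)/def2-SVP, 4.8 eV. For the charge that moves between the two molecules, partner A has given up 0.03 e of charge at the transition state.

Finally the energies. Convention: barriers are counted from the separated molecules; unless something else is named they are given in electronic energy, in the gas phase, at ωB97M-V/def2-TZVP//B3LYP-D3(BJ)/def2-SVP. Splitting the climb into its parts, the electronic distortion energy of partner A at B3LYP-D3(BJ)/def2-SVP in the gas phase, 23.2 kcal/mol, is larger than that of partner B, 11.5 kcal/mol. Set against that stands an electronic interaction energy of -14.1 kcal/mol between the two distorted partners at the transition state at B3LYP-D3(BJ)/def2-SVP in the gas phase. For the step as a whole I note a reaction energy of -32.2 kcal/mol in electronic energy between the separate, relaxed molecules of the two sides at ωB97M-V/def2-TZVP//B3LYP-D3(BJ)/def2-SVP in the gas phase. At the geometry level the calculation finds a barrier in electronic energy above the separated molecules at B3LYP-D3(BJ)/def2-SVP in the gas phase that comes to 20.5 kcal/mol. The number to keep is a barrier in electronic energy above the separated molecules at ωB97M-V/def2-TZVP//B3LYP-D3(BJ)/def2-SVP in the gas phase that comes to 24.3 kcal/mol. The blind forecast of 19.0 kcal/mol for the barrier in electronic energy above the separated molecules at ωB97M-V/def2-TZVP//B3LYP-D3(BJ)/def2-SVP in the gas phase was 5.3 kcal/mol too low.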